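Two bonds to make in `COC(=O)[N-:4]/[N+:3](C)=[N:9]/C.CC(=O)O[CH:7]=[CH2:2]>>COC(=O)[N:4]1[N:3](C)[N:9](C)[C@H:7](OC(C)=O)[CH2:2]1`: N9-C7 and N4-C2. As drawn, from left to right, this step is a 1,3-dipolar cycloaddition of an azimine to an alkene. The azimine `C/[N:9]=[N+:3](\C)[N-:4]C(=O)OC` is a chain of three nitrogens: N4, N3, N9. N4 is one end, with the formal negative charge; its two neighbours are N3 and the carbonyl carbon of a methoxycarbonyl group. N3 is the middle atom, with the formal positive charge and a methyl group. N9 is the other end, carrying a methyl group of its own and joined to N3 by a double bond. The alkene `[CH2:2]=[CH:7]OC(C)=O` is vinyl acetate. C7 is its substituted carbon, with one hydrogen and the acetoxy group, attached through the single-bonded oxygen of the acetate. C2 is the methylene end, with two hydrogens and a double bond to C7. The ends pair up as drawn: N9 bonds to C7, the carbon with the acetoxy group, and N4 bonds to C2. N9-N3 drops to a single bond. C7-C2 drops to a single bond as well. What is new in `COC(=O)[N:4]1[CH2:2][C@@H:7](OC(C)=O)[N:9](C)[N:3]1C` is a five-membered ring of three nitrogens and two carbons, with no formal charge on any atom. Each nitrogen now has three single bonds, and C7 is a stereocentre bearing hydrogen, the acetoxy group, N9 and C2. In this class two molecules meet at the saddle point; its barriers here are measured from the separated molecules, at B3LYP-D3(BJ)/def2-SVP, on that level's own geometries and harmonic frequencies, each gas ideal at 1 atm, 298.15 K. The transition state computed for this step is the endo one. To reach a free energy of activation the electronic barrier is corrected for zero-point energy, for thermal enthalpy and, through minus the temperature times its change, for entropy. This step's barrier: 5.9 kcal/mol in electronic energy, 21.2 kcal/mol in free energy; the correction is +15.3 kcal/mol. At the saddle point the two partners travel and tumble as one body; the free motion that is lost shows in the entropy term, +14.4 kcal/mol by itself. 198 of this class's steps give a median correction of +15.4 kcal/mol; their middle four fifths span +14.1 kcal/mol to +16.4 kcal/mol; the step told here lies inside that range. For a further step of the class: its electronic barrier plus 15.4 kcal/mol, margin 1.3 kcal/mol: enough in at least four of five counted steps. This step's own sum, 21.3 kcal/mol, misses the computed 21.2 kcal/mol by 0.1 kcal/mol: inside the margin. This step's electronic barrier is better taken from ωB97M-V/def2-TZVP, which on the same geometries gives 15.5 kcal/mol.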